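`C[C@@:5]1(c2ccc(C#N)cc2)[CH2:6][C:1](=O)[O:9]1`

How far does the barrier move when you swap the group on C5 of a four-membered lactone that splits into carbon dioxide and an alkene?

I read this one the way I read any scheme, starting from the drawing. Every member of the series is a lactone with a four-membered ring. Walking round that ring, C1 is the carbonyl carbon, O9 is the ring oxygen, C5 is the carbon that carries the substituents, and C6 is a methylene. Take the 4-cyanophenyl member as the example: `C[C@@:5]1(c2ccc(C#N)cc2)[CH2:6][C:1](=O)[O:9]1>>C[C:5](c1ccc(C#N)cc1)=[CH2:6].O=[C:1]=[O:9]`. C6-C1 breaks and C5-O9 breaks in the same step, C6-C5 rises to a double bond, and O9-C1 gains double-bond character. C1 departs with both of its oxygens as carbon dioxide, and C5 and C6 end up as the two carbons of the alkene, here `C=C(C)c1ccc(C#N)cc1`.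

All four members make this same change, and all four have a methyl group on C5. What differs is the second group on C5, the carbon bonded to O9. Three members carry a benzene ring there: `C[C@@:5]1(c2ccc(C#N)cc2)[CH2:6][C:1](=O)[O:9]1` with the 4-cyanophenyl group, `C[C@@:5]1(c2cccc(Cl)c2)[CH2:6][C:1](=O)[O:9]1` with the 3-chlorophenyl group, and `COC(=O)c1ccc([C@:5]2(C)[CH2:6][C:1](=O)[O:9]2)cc1` with the 4-(methoxycarbonyl)phenyl group. On the 4-cyanophenyl and 4-(methoxycarbonyl)phenyl rings the extra group stands para to C5, and on the 3-chlorophenyl ring the chlorine stands meta to C5. The remaining member, `CCC[C@@:5]1(C)[CH2:6][C:1](=O)[O:9]1`, has the propyl group, a plain saturated chain. As drawn, that gives two groups: three aryl members and one with an alkyl chain. The ring atoms C1, O9, C5 and C6 are the same throughout, and the variation begins at the atom attached to C5.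

That leaves three things to ask. How high is the barrier? Does the reaction energy shift from member to member? And what happens at the transition state itself?

What follows is electronic energy at ωB97M-V/def2-TZVP on geometries from B3LYP-D3(BJ)/def2-SVP in the gas phase wherever nothing else is named, with each barrier counted from the reactant at its lowest located minimum. Begin with the two aryl members that head the series: the barrier in electronic energy above the reactant at its lowest located minimum at ωB97M-V/def2-TZVP//B3LYP-D3(BJ)/def2-SVP in the gas phase for the 4-cyanophenyl member, 39.2 kcal/mol, and that for the 3-chlorophenyl member, 38.2 kcal/mol, are about the same. Setting the remaining two side by side, the barrier in electronic energy above the reactant at its lowest located minimum at ωB97M-V/def2-TZVP//B3LYP-D3(BJ)/def2-SVP in the gas phase for the 4-(methoxycarbonyl)phenyl member, 38.5 kcal/mol, and that for the propyl member, 38.0 kcal/mol, are about the same. The spread over all four comes out as a range of 1.2 kcal/mol between the lowest and the highest value of the barrier in electronic energy above the reactant at its lowest located minimum at ωB97M-V/def2-TZVP//B3LYP-D3(BJ)/def2-SVP in the gas phase in the series.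

Now the product side. The new double bond at C5 carries a benzene ring in three members and the propyl chain in the fourth. Does the reaction energy move from member to member along with the barrier? In rising order of the reaction energy in electronic energy between the separate, relaxed molecules of the two sides at ωB97M-V/def2-TZVP//B3LYP-D3(BJ)/def2-SVP in the gas phase: the 4-cyanophenyl member, -7.7 kcal/mol, and the 3-chlorophenyl member, -7.1 kcal/mol, and the 4-(methoxycarbonyl)phenyl member, -7.1 kcal/mol, about the same; the propyl member, -5.1 kcal/mol.

Then the bonds themselves. Bond orders are Wiberg bond orders in the IAO basis, at B3LYP-D3(BJ)/def2-SVP. As to where the saddle point stands on the path, the transition state is central in all four members. Both breaking bonds sit in the ring: C5-O9 starts at the carbon that carries the varied group, and C6-C1 stands one atom away from it. Does the group on C5 shift the balance between these two bonds from member to member?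

Bond by bond, C5-O9 stands at 82% of its change in bond order at the transition state of the 4-cyanophenyl member, while C6-C1 stands at 35% of its change in bond order. Moving along the series, C5-O9 stands at 84% of its change in bond order at the transition state of the 3-chlorophenyl member, while C6-C1 stands at 31% of its change in bond order. The third aryl member reads the same way in form: C5-O9 stands at 83% of its change in bond order at the transition state of the 4-(methoxycarbonyl)phenyl member, and C6-C1 stands at 33% of its change in bond order. With the alkyl chain in place, C5-O9 stands at 81% of its change in bond order at the transition state of the propyl member, and C6-C1 stands at 38% of its change in bond order.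

One last number scores how evenly the bonds change. For the two aryl members met at the start, the calculation assigns a synchronicity of 0.59 at the transition state of the 4-cyanophenyl member and a synchronicity of 0.53 at the transition state of the 3-chlorophenyl member. The other two come with a synchronicity of 0.57 at the transition state of the 4-(methoxycarbonyl)phenyl member and a synchronicity of 0.63 at the transition state of the propyl member.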